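Student: How high is the barrier for this ring closure, and how much does it change from one calculation to the next on the same structures?

Tutor: Start with the drawing, before any energy: `CC(=O)[CH:4]=[N+:2]=[N-:1].CS[C:8](C)=[CH2:6]>>CS[C@:8]1(C)[N:1]=[N:2][C@@H:4](C(C)=O)[CH2:6]1`. On the left, C4 carries one hydrogen and an acetyl group. It is double-bonded to N2, which bears the formal plus charge, and N2 is double-bonded to the end nitrogen N1, which bears the formal minus charge. In the partner, C8 carries a methylthio group and a methyl group, and it is double-bonded to C6, a methylene end with two hydrogens.

Now follow the labels to the right side. C4 is joined to C6, and N1 is joined to C8, so the product holds a ring of five atoms: C4, N2, N1, C8 and C6. The methylene end has gone to the carbon with the acetyl group, and the carbon with the sulfur has gone to the end nitrogen. Two bonds form in the same step, C4-C6 and N1-C8. C4-N2 drops to a single bond, and C6-C8 drops to a single bond. N2-N1 is drawn double on both sides. The product as drawn has no formal charges. C4 and C8 each end up with four different groups, and the drawing marks both as stereocentres. At the saddle point the reacting atoms form a ring of five atoms, and the carbonyl group of the acetyl substituent is s-cis to the reacting C4-N2 double bond.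

Now to the height of that saddle point. No structure was relaxed in a solvent: each number there rests on single points at the gas-phase geometries and is set against the gas phase; energies are electronic, at B3LYP-D3(BJ)/def2-SVP, the barrier counted from the complex of the two partners; 0.5 kcal/mol or less counts as about the same. For this ring closure the calculation finds a barrier of 23.0 kcal/mol in the gas phase. In the conductor-like model acetonitrile lowers the barrier by 0.1 kcal/mol and toluene leaves it unchanged to the tenth of a kcal/mol: both count as about the same as in the gas phase. The carbonyl group of the acetyl substituent is drawn intact on both sides. In SMD acetonitrile lowers the barrier by 0.8 kcal/mol and toluene lowers it by 0.5 kcal/mol: the second counts as about the same as in the gas phase. The sulfur atom is bonded to C8 on both sides as drawn. The two continuum models part most for acetonitrile: SMD gives a barrier 0.7 kcal/mol lower than the conductor-like model. The charges are IAO charges. The labelled atoms are N1 and N2 of the diazo group, C4 next to the acetyl group, and C6 and C8 of the carbon-carbon double bond: at them C4-C6 and N1-C8 form, C4-N2 and C6-C8 drop to single bonds, and N2-N1 is drawn double on both sides. At the transition state the labelled atoms bear 0.28 e less charge, signs aside, than at the reactant end of the path. In every 100 steps computed alike whose labelled atoms bear over 0.10 e less charge, signs aside, at the transition state, acetonitrile in the conductor-like model lowers the barrier in 31, raises it in 33 and leaves it about the same in 36: this step belongs to the 36 with about the same barrier; in SMD acetonitrile lowers this step's barrier.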